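The forecaster thought at once of a hydrogen shift across a diene held in a ring. The starting molecule is `Clc1cccc(C2=CC=CCC2)c1`, and the step written out with labels is `Clc1cccc([C:9]2=[CH:6][CH:7]=[CH:5]C[CH2:2]2)c1>>Clc1cccc([C:9]2=[CH:2]C[CH2:5][CH:7]=[CH:6]2)c1`. H2 sits on the saturated carbon C2, next to C9, the ring carbon that carries the chlorophenyl group. The bond H2-C2 breaks and the bond H2-C5 forms. C5 is the other end of the chain that runs from C2 through C9, C6 and C7.

What happens to the carbon skeleton can be read from the drawing. C2-C9 rises to a double bond and C9-C6 drops to a single bond. C6-C7 rises to a double bond and C7-C5 drops to a single bond. The product is `Clc1cccc(C2=CCCC=C2)c1`, again a cyclohexadiene with the aryl group on a double-bond carbon.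

What look should the transition state have? The forecaster reasoned that the aryl ring stays conjugated with the diene on both sides of the step. It reasoned that the two sides would therefore be close in energy. From this the forecaster concluded that the hydrogen should stand about equally distant from C2 and C5, and that the transition state should be central. The forecaster expected the breaking bond to be marginally the longer of the two, since it pictured the hydrogen as slightly departed.

How high should the barrier be? The forecaster argued that the ring keeps C2 and C5 apart, so that the hydrogen would have to bridge a long gap. It thought that this would make the step costlier than in a five-membered diene. The forecaster assumed that the aryl group would take something off the barrier by delocalising the transition state. In the forecaster's view the meta chlorine should be too remote to count.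

Now to the optimised saddle point, beginning with the bond being made. The hydrogen is found with H2-C5 measuring 1.51 Å at the transition state. The forecast of 1.42 Å for H2-C5 came out 0.09 Å too short, which counts as a hit.

The bond being given up comes next. At its start the calculation has H2-C2 measuring 1.11 Å at the reactant end of the path, and at the saddle point it has H2-C2 measuring 1.52 Å at the transition state. On this second distance, the forecast of 1.43 Å for H2-C2 came out 0.09 Å too short, which counts as a hit.

What kind of motion carries the molecule over the top? The saddle point has a single imaginary frequency of 1547i cm-1. Within that mode, of the stretching of the two forming and breaking bonds in the imaginary mode, H2-C5 makes up 50%.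

How far have the bonds come? One convention is needed here: the bond orders are of Wiberg's kind, in the IAO basis and the charges are IAO charges, at B3LYP-D3(BJ)/def2-SVP. The hydrogen is bound by an H2-C5 bond order of 0.44 at the transition state and an H2-C2 bond order of 0.44. In the carbon chain the calculation finds a C2-C9 bond order of 1.35, a C9-C6 bond order of 1.38 and a C6-C7 bond order of 1.47. Expressed as progress, on average the two forming and breaking bonds stand at 50% of their change in bond order. As for the course of the path, along the path H2-C2 and H2-C5 change together. The blind forecast that the transition state would be central holds: the transition state is central.

Does the hydrogen carry charge as it crosses? The analysis shows H2 with a charge of 0.13 e at the reactant end of the path and then H2 with a charge of 0.12 e at the transition state.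

The energies remain, and for them the level is ωB97X-D/def2-TZVP//B3LYP-D3(BJ)/def2-SVP in the gas phase and the energies are given in free energy (low modes after Grimme, 1 atm), unless something else is named; a barrier is counted from the reactant at its lowest located minimum. Between the two dienes lies a reaction energy of 0.7 kcal/mol in free energy (low modes after Grimme, 1 atm) between the separate, relaxed molecules of the two sides at ωB97X-D/def2-TZVP//B3LYP-D3(BJ)/def2-SVP in the gas phase. The climb to the saddle point is a barrier in free energy (low modes after Grimme, 1 atm) above the reactant at its lowest located minimum at ωB97X-D/def2-TZVP//B3LYP-D3(BJ)/def2-SVP in the gas phase that comes to 42.3 kcal/mol. Against that figure, the blind forecast of 39.0 kcal/mol for the barrier in free energy (low modes after Grimme, 1 atm) above the reactant at its lowest located minimum at ωB97X-D/def2-TZVP//B3LYP-D3(BJ)/def2-SVP in the gas phase came out 3.3 kcal/mol too low.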